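Two bonds define the step `Clc1ccccc1/[CH:4]=[CH:8]\[CH2:1][SiH3:9]>>Clc1ccccc1[C@H:4]([SiH3:9])[CH:8]=[CH2:1]`: Si9-C4 forms and Si9-C1 breaks. The step drawn here, read from left to right, is a 1,3-silyl shift of an allylsilane. In the drawn reactant the silyl group sits on the methylene carbon C1, C1 is joined by a single bond to C8, and C8 carries the double bond to C4, which bears the chlorophenyl ring. Silicon has to travel from one end of this three-carbon chain to the other, so the chain is rewritten as well: C1-C8 rises to a double bond and C8-C4 drops to a single bond.

Does silicon stand midway between C1 and C4 at the saddle point? Does one silicon-carbon bond run ahead of the other? The optimised saddle point, which has a single imaginary frequency of 340i cm-1, shows lengths of 2.39 Å for Si9-C4 and 2.41 Å for Si9-C1 at the transition state. For comparison, the reactant has Si9-C1 measuring 1.91 Å at the reactant end of the path. Bond orders are Wiberg bond orders in the IAO basis and charges are IAO charges, at B3LYP-D3(BJ)/def2-SVP. Distance alone leaves open how far each bond has changed. Si9-C4 has covered 22% of the way to its product bond order at the transition state, while Si9-C1 has covered 76% of the way to its product bond order. As for the sequence, along the path Si9-C4 lags behind Si9-C1. On average the two forming and breaking bonds stand at 49% of their change in bond order at the transition state, and the transition state is central. The path runs in one stage, with a synchronicity of 0.45 at the transition state.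

Which way does charge move as silicon crosses over? The reactant has Si9 with a charge of 0.64 e at the reactant end of the path, and the saddle point has Si9 with a charge of 0.74 e at the transition state. The receiving carbon pairs C4 with a charge of -0.17 e at the reactant end of the path with C4 with a charge of -0.27 e at the transition state. The carbon that silicon leaves pairs C1 with a charge of -0.51 e at the reactant end of the path with C1 with a charge of -0.42 e at the transition state.

How high is the crossing, and where does the step end? What follows is free energy (low modes after Grimme, 1 atm) at ωB97M-V/def2-TZVP on geometries from B3LYP-D3(BJ)/def2-SVP in the gas phase, with each barrier counted from the minimum at the reactant end of the path, wherever nothing else is named. The calculation gives a barrier that comes to 47.7 kcal/mol in free energy (low modes after Grimme, 1 atm) above the minimum at the reactant end of the path at ωB97M-V/def2-TZVP//B3LYP-D3(BJ)/def2-SVP in the gas phase. The allylic isomer with silicon on C4 closes the step with a reaction energy of 3.3 kcal/mol in free energy (low modes after Grimme, 1 atm) between the minima at the two ends of the path at ωB97M-V/def2-TZVP//B3LYP-D3(BJ)/def2-SVP in the gas phase.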